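`c1ccc(O[c:2]2[n:4][n:6][cH:7][n:10][n:5]2)cc1.[CH:9]#[CH:11]`

Which groups sit at the reacting atoms of this step, and which bonds change between those atoms?

A phenoxy group sits on C2 and a hydrogen on C7, the two ring carbons that react in `c1ccc(O[c:2]2[n:4][n:6][cH:7][n:10][n:5]2)cc1.[CH:9]#[CH:11]>>c1ccc(O[C@:2]23[N:4]=[N:6][C@H:7]([N:10]=[N:5]2)[CH:11]=[CH:9]3)cc1`.

The step drawn here, read from left to right, is a Diels-Alder reaction of an azine with an alkyne.

One reactant is a six-membered ring of four nitrogen atoms and two carbon atoms, in the sequence C2, N4, N6, C7, N10, N5, with two nitrogen atoms between C2 and C7 on either side. The other reactant is ethyne, whose carbons C9 and C11 each carry one hydrogen and share a triple bond.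

Two bonds form: C2-C9 and C7-C11. C9-C11 drops from a triple to a double bond. C2-N4, C2-N5, N6-C7 and N10-C7 each drop to a single bond, and N4-N6 and N5-N10 each rise to a double bond.

The product has C2 and C7 as two bridgehead carbons, linked by three bridges of two atoms each: N4 with N6, N5 with N10, and C9 with C11. Each pair of bridges closes a six-membered ring through C2 and C7. C2 binds N4, N5, C9 and the phenoxy oxygen; C7 binds N6, N10, C11 and its hydrogen.

The zero of every barrier is the separated molecules; every barrier here is an electronic energy at B3LYP-D3(BJ)/def2-SVP; no structure was relaxed in a solvent model: each such model acts on the gas-phase geometries as they are.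

The barrier of this step is 16.3 kcal/mol in a conductor-like polarizable continuum model of acetonitrile, 17.4 kcal/mol in the SMD (solvation model based on density) continuum model of acetonitrile; the shift with the change of model is +1.1 kcal/mol.

Among the steps counted for the class, 57 in all, the same change of model shifts the barrier by +2.0 kcal/mol in the median, and by +1.4 kcal/mol to +2.5 kcal/mol in eight of ten; this step belongs to those counted and lies below that span.

For a further step that belongs to this class, the barrier in the conductor-like model of acetonitrile plus 2.0 kcal/mol serves as the estimate of the one in the SMD model of acetonitrile; the margin that goes with the estimate is 0.6 kcal/mol (so far does the span reach from its median); the margin is as wide as the shift scatters in the class and says nothing of a model's accuracy.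

Carried out on this step, the rule gives 16.3 kcal/mol plus 2.0 kcal/mol, that is 18.3 kcal/mol; the calculation in the SMD model of acetonitrile gives 17.4 kcal/mol, so that 0.9 kcal/mol lies between the two, outside the margin; without the 2.0 kcal/mol of the rule the gap is 1.1 kcal/mol.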